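`F[C:4]([CH:5]=[CH2:6])=[CH2:2].C[C:7]1=[CH:1]CCC1=O`

What happens to the ring-forming step between the diene `[CH2:6]=[CH:5][C:4](=[CH2:2])F` and a five-membered ring ketone when the group on C7 is bromo in place of methyl?

The bonds change in a ring of six atoms: C6, C5, C4 and C2 come from the diene, C7 and C1 from the double bond of the ketone, and the transition state of this ring is endo in both members. Two bonds form, C6-C1 and C2-C7. In the same step C6-C5, C4-C2 and C1-C7 each drop to a single bond, and C5-C4 rises to a double bond.

The two ketones, `C[C:7]1=[CH:1]CCC1=O` and `O=C1CC[CH:1]=[C:7]1Br`, differ in one group. It sits directly on C7, an atom that gains a bond, and C7 is also joined to the carbonyl carbon. C1, the other end of the same double bond, carries a hydrogen in both. The fluorine on C4 and everything else in the diene stay the same. What does this exchange do to the barrier? Which of the two new bonds has come further at each transition state? What charge does C7 carry there? Where does the step end?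

The barrier comes first. Unless something else is named, an energy here is an electronic energy at ωB97M-V/def2-TZVP on geometries from B3LYP-D3(BJ)/def2-SVP in the gas phase, and a barrier is counted from the separated molecules. For this pair, going from the methyl member to the bromo member lowers the barrier in electronic energy above the separated molecules at ωB97M-V/def2-TZVP//B3LYP-D3(BJ)/def2-SVP in the gas phase by 1.8 kcal/mol, from 22.6 kcal/mol to 20.8 kcal/mol.

Now each member's transition state, read bond by bond. The charges are IAO charges and the bond orders are of Wiberg's kind, in the IAO basis, at B3LYP-D3(BJ)/def2-SVP. The changed group stands on C7. The inquiry therefore starts at C2-C7, the new bond on that atom, and goes on to C6-C1, the new bond on its neighbour C1. At the transition state of the methyl member, C6-C1 is further along than C2-C7, and at the transition state of the bromo member, C2-C7 is less advanced than C6-C1. As for the place on the path, the transition state is early in both members.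

Next come the progress of each new bond and the charges at their ends. The two members are about the same in the share of its change in bond order that C6-C1 has made, the share of its change in bond order that C2-C7 has made, the charge on C6, the charge on C2 and the charge on C1, all at the transition state.

Now C7, the atom that carries the changed group. The charge on C7 at the transition state of the bromo member, -0.13 e, is more negative than that at the transition state of the methyl member, -0.03 e.

The step ends in the products `C[C@@:7]12[CH2:2][C:4](F)=[CH:5][CH2:6][C@@H:1]1CCC2=O` and `O=C1CC[C@H:1]2[CH2:6][CH:5]=[C:4](F)[CH2:2][C@@:7]12Br`. In each, a new six-membered ring shares the C1-C7 bond with the five-membered ring, and the fluorine sits on C4 of the C4-C5 double bond. For this end of the step, the reaction energy in electronic energy between the separate, relaxed molecules of the two sides at ωB97M-V/def2-TZVP//B3LYP-D3(BJ)/def2-SVP in the gas phase for the methyl member, -40.0 kcal/mol, is higher than that for the bromo member, -44.0 kcal/mol.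

The method that gave the geometries has its own pair of barriers: the barrier in electronic energy above the separated molecules at B3LYP-D3(BJ)/def2-SVP in the gas phase for the bromo member, 13.3 kcal/mol, is lower than that for the methyl member, 15.4 kcal/mol.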